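`CC(=O)O[C@H:3]1[CH2:5][CH:6]=[N:8]1`

An acetoxy group sits on C3 through its single-bonded oxygen; C3 also carries one hydrogen, and its ring neighbours are C5 and N8. The reaction as drawn: `CC(=O)O[C@H:3]1[CH2:5][CH:6]=[N:8]1>>CC(=O)O/[CH:3]=[N:8]/[CH:6]=[CH2:5]`. The step drawn here, read from left to right, is a four-electron ring opening of a 1-azetine. The ring of the reactant runs C3, C5, C6, N8 and back to C3, four atoms in all. C5 is a methylene carbon with two hydrogens and no other substituent. C6 carries one hydrogen and is joined to N8 by the one double bond of the ring. N8 carries neither a hydrogen nor a substituent: its two neighbours are C6 and C3. That leaves C3 as the one ring carbon bonded to two heteroatoms, the acetoxy oxygen and N8, and it is also the one stereocentre drawn. The acetoxy group is a methyl carbon on a carbonyl carbon, and it appears unchanged on the right-hand side, along with its link to C3.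

Now the changes, read from left to right. C5-C3 breaks. C5-C6 rises to a double bond. N8-C3 rises to a double bond. C6-N8 drops to a single bond. No new bond appears between atoms that were unconnected in the reactant, and no hydrogen changes its carbon: C5 has two, C6 has one and C3 has one on both sides of the arrow.

The product has no ring. It is an open chain with a terminal methylene at C5, double-bonded to C6, and a new double bond from N8 to C3. C3 now bears the hydrogen and the acetoxy group as a trigonal carbon, drawn with the acetoxy oxygen trans to C6 about N8-C3.

B3LYP-D3(BJ)/def2-SVP for energies, geometries and harmonic frequencies alike, an ideal gas at 298.15 K and 1 atm; in this class one molecule passes through the saddle point, and barriers count from the reactant at its lowest located minimum. Added here are the changes in zero-point energy and thermal enthalpy and the entropy term, which is minus the temperature times the change in entropy. A correction of -1.3 kcal/mol leads from 26.2 kcal/mol in electronic energy to 24.9 kcal/mol in free energy. 329 reactions of the class are counted: their median correction is -1.6 kcal/mol, and four of five run from -2.4 kcal/mol to -1.1 kcal/mol; here it lies inside that range. A margin of 0.8 kcal/mol around the electronic barrier less 1.6 kcal/mol took in at least four in five of these reactions: keep it for a further reaction. Here: 26.2 kcal/mol less 1.6 kcal/mol leaves 24.6 kcal/mol, against 24.9 kcal/mol computed: 0.3 kcal/mol apart, inside the margin.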